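The bonds to be made and broken come first, and only the drawing is trusted so far: `C[C:4](=[CH2:2])[CH-:6][N+:5]#[C:9]C1OCCO1>>C[C:4]1=[CH:6][N:5]=[C:9](C2OCCO2)[CH2:2]1`. C9-C2 forms: this is the one new bond as drawn, and it closes a ring. No bond is drawn as breaking outright. C4-C2 drops to a single bond, C6-C4 rises to a double bond, and C9-N5 drops to a double bond.

Check the atoms one at a time. C2 is a methylene end, doubly bonded to C4 on the left. C4 carries the methyl group. C6 bears one hydrogen and the formal negative charge, N5 the formal positive charge. C9 is triply bonded to N5 and carries the ring with the two oxygen atoms. Read along the chain, the atoms run C2, C4, C6, N5, C9, and the new bond joins its two ends. The right side shows no formal charges. The methyl group and the oxygen ring stay in place on both sides of the arrow. The product as drawn has two five-membered rings.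

As drawn, from left to right, this step is a 1,5-electrocyclisation of a C-vinyl nitrile ylide.

The drawing is silent on energies and on distances along the way, and any claim about them needs its terms stated. For energies, unless something else is named, barriers are counted from the minimum at the reactant end of the path and given in electronic energy, in the gas phase, at B3LYP-D3(BJ)/def2-SVP. For bonds, the charges are IAO charges and the bond orders are of Wiberg's kind, in the IAO basis.

How far apart do C9 and C2 stand on the climb, and what bond order does C9-C2 carry there? 25% of the way along the stretch of the path in which the bonds change, the electronic energy at B3LYP-D3(BJ)/def2-SVP in the gas phase lies 11.8 kcal/mol above the minimum at the reactant end of the path; C9-C2 measures 2.52 Å (bond order 0.25).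

Where does the transition state lie? 30% of the stretch of the path in which the bonds change lies before the transition state.

How high is it? The climb comes out as a barrier of 11.9 kcal/mol at B3LYP-D3(BJ)/def2-SVP in the gas phase, in electronic energy, above the minimum at the reactant end of the path. Beside it stands a barrier of 10.2 kcal/mol at ωB97M-V/def2-TZVP//B3LYP-D3(BJ)/def2-SVP in the gas phase, in electronic energy, above the minimum at the reactant end of the path.

And how far has the forming C9-C2 come at that transition state? At the transition state the forming bond stands at 23% of its change in bond order; under 40% counts as early and over 60% as late, so it is early; the per cent of the stretch measures something else, the place on the way.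

At what place on the way does C9-C2 reach the midpoint of its change? C9-C2 is half changed at 50% of the stretch of the path in which the bonds change. Along the path the bonds change in one stage.

C9 is the carbon with the oxygen ring, and C2 is the methylene end. How long is C9-C2 further along, and what energy goes with that length? 77% of the way along the stretch of the path in which the bonds change, the electronic energy at B3LYP-D3(BJ)/def2-SVP in the gas phase lies 9.6 kcal/mol below the minimum at the reactant end of the path; C9-C2 measures 1.90 Å (bond order 0.83).

From the point at 77% of that stretch the energy has 33.0 kcal/mol yet to fall to the minimum at the product end of the path. For the step as drawn, the calculation gives a reaction energy of -42.6 kcal/mol at B3LYP-D3(BJ)/def2-SVP in the gas phase, in electronic energy, between the minima at the two ends of the path. With the geometries unchanged, a better level, ωB97M-V/def2-TZVP, gives this step a reaction energy of -50.8 kcal/mol.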